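Which groups sit on the reacting atoms can be read from the drawn step: `C=N/[N+:2](C)=[C-:8]\[CH2:9][CH2:7]C>>C=N[N:2](C)[C:8](=[CH2:9])[CH2:7]C`. A carbon-carbon bond forms, a carbon-carbon bond breaks, a carbon-carbon single bond becomes a double bond and a carbon-nitrogen double bond becomes a single bond: this pattern the step shares with the other members of its class, steps that start from one molecule, all from a public data set, all recomputed at one level. The sorting looks at the changing bonds and at which of them share an atom, at nothing beyond in the molecule; the members hold up to 9 non-hydrogen atoms.

The reactant is an open-chain molecule of eight non-hydrogen atoms with two formal charges: N2 is drawn with a positive charge and C8 with a negative one, and a double bond joins them. N2 bears a methyl group and a second nitrogen, which is double-bonded to a terminal methylene carbon. C8 carries no hydrogen, and its one further neighbour is C9, a methylene carbon of a propyl chain. C9 links C8 to C7, the chain's other methylene carbon, and C7 carries the chain's terminal methyl group. C7-C9 breaks and C7-C8 forms. C8-C9 rises to a double bond, and N2-C8 drops to a single bond. At the saddle point C7, C8 and C9 form a three-membered ring of reacting atoms, and N2 lies outside that ring. The product, `C=N[N:2](C)[C:8](=[CH2:9])[CH2:7]C`, carries no formal charges. New in it is a terminal methylene group, C9, double-bonded to C8, and an ethyl group on C8, made up of C7 and its methyl group. C8 now bears N2, C9 and C7, and N2 has three single bonds.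

In this class one molecule passes through the saddle point; its barriers here are measured from the minimum at the reactant end of the path, at B3LYP-D3(BJ)/def2-SVP, on that level's own geometries and harmonic frequencies, the gas ideal at 1 atm, 298.15 K. Zero-point energy, thermal enthalpy and entropy all change on the way up; the first two changes, and minus the temperature times the third, make the electronic barrier a free energy of activation. A correction of -1.0 kcal/mol leads from this step's barrier of 43.5 kcal/mol in electronic energy to 42.5 kcal/mol in free energy. Four in five of 114 counted steps of the class show a correction from -2.2 kcal/mol to -0.5 kcal/mol, median -1.3 kcal/mol; this step's correction lies inside that range. Taking 1.3 kcal/mol off the electronic barrier of each of these steps gave the one in free energy to within 0.9 kcal/mol in at least four cases in five: the margin to keep. 43.5 kcal/mol less 1.3 kcal/mol leaves 42.2 kcal/mol; computed: 42.5 kcal/mol; the gap, 0.3 kcal/mol, lies inside the margin.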